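What sits on the reacting atoms in this step, and which bonds are new or gone on the product side?

The drawing is the place to start: `C[C:9](C)=[O+:1][O-:7].COC(=O)c1ccc([SH:8])cc1>>COC(=O)c1ccc([S:8][C:9](C)(C)[O:1][OH:7])cc1`. The step drawn here, read from left to right, is an addition of the S-H bond of a single thiol molecule across a carbonyl oxide, computed in the gas phase.

On the left, C9 bears two methyl groups and a double bond to O1. O1 carries a formal positive charge and is joined to O7, which carries a formal negative charge. These three atoms make up the carbonyl oxide, and O7 is its open end, with no other partner.

The second molecule is the thiol, a benzene ring with two groups in a para relation. One ring carbon bears a methyl ester group, and the opposite ring carbon bears S8. S8 has two partners, that ring carbon and H8.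

On the right stands a single molecule with no formal charges. C9 has four single bonds here: two to its methyl groups, one to O1 and one to S8. S8 links the benzene ring to C9. O1 is joined to O7, and O7 ends in H8, which makes a hydroperoxy group on C9.

Now compare the two sides atom by atom. Two bonds form: C9-S8 and O7-H8. One bond breaks: S8-H8 is lost, and H8 passes from S8 to O7. C9-O1 drops to a single bond.

By reaction energy is meant the difference between the separate, relaxed molecules of the two sides; the energies are electronic, in the gas phase; the two levels differ in how the energy is computed, not in the structures: the geometries are those of B3LYP-D3(BJ)/def2-SVP. This step's reaction energy is -41.4 kcal/mol at B3LYP-D3(BJ)/def2-SVP and -36.1 kcal/mol at B3LYP-D3(BJ)/def2-TZVP, a shift of +5.3 kcal/mol. Within the class, over 92 counted steps, the same change of level shifts the reaction energy by +6.0 kcal/mol in the median, by +5.2 kcal/mol to +7.4 kcal/mol in eight of ten; among those counted, this step lies inside that span. For a further step of this class, the reaction energy at B3LYP-D3(BJ)/def2-TZVP is estimated as the one at B3LYP-D3(BJ)/def2-SVP plus 6.0 kcal/mol, with a margin of 1.4 kcal/mol, as far as that span reaches from the median; the margin tells how well the one level can stand in for the other in this class, not how accurate either is. On this step: -41.4 kcal/mol plus 6.0 kcal/mol gives -35.4 kcal/mol, against -36.1 kcal/mol at B3LYP-D3(BJ)/def2-TZVP, a gap of 0.7 kcal/mol, inside the margin; taken over unchanged, the value at B3LYP-D3(BJ)/def2-SVP would lie 5.3 kcal/mol from the one at B3LYP-D3(BJ)/def2-TZVP.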